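How close did a forecast made from the structures alone come for this step?

Good question, so let us go slowly and begin with what the forecaster could see, and what not. It could see the two structures, the bonds that change, the level and the medium. It could see no computed number at all, neither an energy nor a distance. Here is what lay before it: `C[C:3](=[O:7])[C:6](c1ccccn1)=[C:10]=[O:2].C1C[C:1](=[O:8])C1>>C[C:3]1=[C:6](c2ccccn2)[C:10](=[O:2])[O:8][C:1]2(CCC2)[O:7]1`.

The step drawn here, read from left to right, is a [4+2] cycloaddition of an alpha-oxoketene with a carbonyl compound to a 1,3-dioxin-4-one.

Partner A is `C[C:3](=[O:7])[C:6](=[C:10]=[O:2])c1ccccn1`, which bears O2, C3, C6, O7 and C10, and partner B is `[O:8]=[C:1]1CCC1`, which bears C1 and O8. Read the drawing with me. In partner A, C3 carries a methyl group and is double-bonded to O7. C6 carries the pyridine ring and is double-bonded to the ketene carbon C10, and C10 is double-bonded to O2. Partner B is a ketone in a four-membered ring. Its carbonyl group is C1 double-bonded to O8. The product holds a six-membered ring. To reach it, two bonds form, O7-C1 and C10-O8. C3-C6 rises to a double bond. O7-C3 drops to a single bond, C6-C10 drops to a single bond and C1-O8 drops to a single bond.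

Now follow the forecaster's thinking. The forecaster reasoned that the ketene carbon C10 was the most electrophilic site in the system. O8 should then be the first nucleophile to engage it, and that bond should lead at the saddle point. O7 was thought to be only weakly nucleophilic. The forecaster argued that C1 would turn electrophilic only once O8 began to donate, so O7-C1 should trail. The pyridyl group on C6 should spread the developing negative charge, and it should also damp the driving force a little. The forecaster judged cyclobutanone an unusually reactive ketone, so attack on C1 should cost less than for an ordinary dialkyl ketone. The forecaster reasoned that no solvent would help the polarisation of the saddle point. From these points the forecaster expected a definite barrier and a definite length for each new bond. The forecaster concluded that the transition state would be central overall, neither very early nor very product-like.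

Now we can open the calculation, and geometry comes ahead of energy. Begin with the distance between C10 and O8. The optimised structure has a C10-O8 distance of 2.00 Å at the transition state, set against a C10-O8 distance of 1.38 Å at the product end of the path. The blind forecast of 1.80 Å for C10-O8 at the transition state was 0.20 Å too short.

Now the distance between O7 and C1. The saddle point of the calculation shows an O7-C1 distance of 2.32 Å, set against an O7-C1 distance of 1.42 Å at the product end of the path. The blind forecast of 2.20 Å for O7-C1 at the transition state was 0.12 Å too short, which counts as a hit.

Distances are one measure, and bond orders are another. Charges are IAO charges and bond orders are Wiberg bond orders in the IAO basis, at B3LYP-D3(BJ)/def2-SVP. The two forming bonds carry a C10-O8 bond order of 0.26 at the transition state and an O7-C1 bond order of 0.09. Inside partner A the same structure has an O7-C3 bond order of 1.70, a C6-C10 bond order of 1.44 and a C3-C6 bond order of 1.11. C10-O8 stands at 26% of its change in bond order, and O7-C1 stands at 10% of its change in bond order. On average the two forming bonds stand at 18% of their change in bond order. The blind forecast that the transition state would be central does not hold: the saddle point is early.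

Which partner supplies the charge? Partner B has given up 0.15 e of charge at the transition state, and partner A has taken up 0.15 e of charge at the transition state. On the frontier orbitals, the gap from the HOMO of partner B to the LUMO of partner A at B3LYP-D3(BJ)/def2-SVP, 5.1 eV, is smaller than the gap from the HOMO of partner A to the LUMO of partner B at B3LYP-D3(BJ)/def2-SVP, 5.8 eV.

That leaves the energies. Barriers are counted from the separated molecules; unless something else is named they are given in enthalpy, in the gas phase, at ωB97M-V/def2-TZVP//B3LYP-D3(BJ)/def2-SVP. Across the whole step the calculation has a reaction energy in enthalpy between the separate, relaxed molecules of the two sides at ωB97M-V/def2-TZVP//B3LYP-D3(BJ)/def2-SVP in the gas phase that comes to -24.6 kcal/mol. The climb to the saddle point can be split into the cost of bending each partner and the energy of their contact. The 20.8 kcal/mol of electronic energy to distort partner A, the 1.5 kcal/mol of electronic energy to distort partner B and the electronic interaction energy of -18.8 kcal/mol between them add up to the barrier of 3.5 kcal/mol in electronic energy above the separated molecules at B3LYP-D3(BJ)/def2-SVP in the gas phase. Several levels of theory can then be put to the same structures. On the geometries optimised at B3LYP-D3(BJ)/def2-SVP, the saddle point's and those of the minima on both sides, the barrier in enthalpy above the separated molecules in the gas phase comes to 4.3 kcal/mol at B3LYP-D3(BJ)/def2-SVP, 4.3 kcal/mol at B3LYP-D3(BJ)/6-31G(d), 8.9 kcal/mol at M06-2X/def2-TZVP, 9.5 kcal/mol at ωB97X-D/6-311+G(d,p) and 7.8 kcal/mol at ωB97M-V/def2-TZVP. The blind forecast of 18.0 kcal/mol for the barrier in enthalpy above the separated molecules at ωB97M-V/def2-TZVP//B3LYP-D3(BJ)/def2-SVP in the gas phase was 10.2 kcal/mol too high.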